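The (methoxycarbonyl)methyl member: `CC(=O)[C:6](C)=[N+:8]=[N-:5].COC(=O)C[C:1]#[CH:4]>>COC(=O)C[C:1]1=[CH:4][N:5]=[N:8][C@:6]1(C)C(C)=O`. The 4-pyridyl member: `CC(=O)[C:6](C)=[N+:8]=[N-:5].c1cc([C:1]#[CH:4])ccn1>>CC(=O)[C@@:6]1(C)[N:8]=[N:5][CH:4]=[C:1]1c1ccncc1`. The pair shown is made of two reactions of a single class: from left to right as drawn, a 1,3-dipolar cycloaddition of a diazo compound to an alkyne each time.

Same in both: the diazo compound on the left-hand side. C6 carries a methyl group and an acetyl group and is double-bonded to N8, with N5 at the end of the chain; N8 has the formal plus charge and N5 the formal minus charge. Its partner in each member is a terminal alkyne, C1 triple-bonded to C4, with the hydrogen on C4.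

Each right-hand side is one neutral molecule with a ring of five atoms: C1, C4, N5, N8 and C6. Two bonds form, the same two in each member: C6-C1 and N5-C4. C6-N8 drops to a single bond. C1-C4 is triple on the left-hand side and double on the right-hand side. The formal charges are gone.

The one changed group sits directly on C1, an atom whose bonds change, on both sides of each reaction: on an alkyne carbon at the left, on a ring carbon at the right. In the (methoxycarbonyl)methyl member, C1 holds a methylene carbon that carries the methyl ester. In the 4-pyridyl member, C1 holds a pyridine ring, attached through the ring carbon opposite the ring nitrogen.

The reaction energies compared are electronic ones, for the gas phase; the structures of reactants and products were optimised once, at B3LYP-D3(BJ)/def2-SVP, and both levels use them; for both members the reaction energy is taken between the separate, relaxed molecules of the two sides, right-hand side less left-hand side; which member has the lower, that is the more negative, reaction energy is said only for differences above 1.0 kcal/mol. At B3LYP/def2-SVP, -39.5 kcal/mol is computed as the reaction energy of the (methoxycarbonyl)methyl member, -37.4 kcal/mol as that of the 4-pyridyl member; the difference comes to 2.1 kcal/mol, and the lower value belongs to the (methoxycarbonyl)methyl member. The (methoxycarbonyl)methyl member has a reaction energy of -50.5 kcal/mol at B3LYP-D3(BJ)/def2-SVP, the 4-pyridyl member one of -47.4 kcal/mol; the difference comes to 3.1 kcal/mol, and the lower value belongs to the (methoxycarbonyl)methyl member. On paper, the 4-pyridyl member's reaction forwards and the (methoxycarbonyl)methyl member's backwards add up to an exchange, whose energy is the 4-pyridyl member's reaction energy less the (methoxycarbonyl)methyl member's. The step from B3LYP/def2-SVP to B3LYP-D3(BJ)/def2-SVP changes the reaction energy of the (methoxycarbonyl)methyl member by -11.0 kcal/mol and that of the 4-pyridyl member by -10.0 kcal/mol; the difference between the two changes by 1.0 kcal/mol, from +2.1 kcal/mol to +3.1 kcal/mol. For 329 pairs from 315 reactions of the class, 0.7 kcal/mol is the median size of a difference's change, 6.8 kcal/mol that of a reaction energy's shift; in eight pairs out of ten the change is 1.7 kcal/mol or less; 241 pairs can be ranked at B3LYP/def2-SVP, and at B3LYP-D3(BJ)/def2-SVP the ranking is unchanged in 218, reversed in 5 and lost, as too close, in 18; this pair was itself counted. In the case of one more pair from this class, carry the difference at B3LYP/def2-SVP over unchanged; eight times out of ten the difference at B3LYP-D3(BJ)/def2-SVP lies within 1.7 kcal/mol of that; in 218 of the 241 ranked pairs the lower member stays the same; for a single reaction energy the median shift is 6.8 kcal/mol, two times the difference's 0.7 kcal/mol or more; the 1.7 kcal/mol reflects how the differences scatter, not how accurate either level is. For this pair the rule is off by 1.0 kcal/mol, a miss within the 1.7 kcal/mol that covers eight pairs in ten; the (methoxycarbonyl)methyl member stays the lower member, at B3LYP/def2-SVP and at B3LYP-D3(BJ)/def2-SVP.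

How often such an estimate holds was counted on some computed cases of the class; for further cases it may hold less often.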